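`COC(OC)/[C:4](=[N:5]\C)[O:2][c:7]1ccccc1>>COC(OC)[C:4]([N:5](C)[c:7]1ccccc1)=[O:2]`

`CC/[C:4](=[N:5]\C)[O:2][c:7]1ccccc1>>CC[C:4]([N:5](C)[c:7]1ccccc1)=[O:2]`

Taken from left to right as drawn, the one reaction is a Chapman rearrangement and so is the other.

The single change between the two structures is the group on C4: a dimethoxymethyl group in the dimethoxymethyl member, an ethyl group in the ethyl member. In the dimethoxymethyl member, C4 carries a carbon that bears one hydrogen and two methoxy groups; in the ethyl member, it carries the methylene end of an ethyl chain. The left-hand side of each reaction is one molecule, with C4 doubly bonded to N5, which bears a methyl group, and singly bonded to O2, which bears a phenyl ring through its ring carbon C7. The right-hand side is also one molecule, an amide: C4 is doubly bonded to O2 and singly bonded to N5, and N5 bears the methyl group and the phenyl ring. The bond changes are the same for both members. C7-N5 forms and is new on the right-hand side. C7-O2 breaks and is gone there. O2-C4 rises to a double bond. C4-N5 drops to a single bond. The changed group stands on C4 on both sides, so it sits directly on an atom whose bonds change. C7 is separated from C4 by O2 on the left-hand side and by N5 on the right-hand side.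

Structures are not part of the comparison: reactants and products are those of B3LYP-D3(BJ)/def2-SVP, and so are the harmonic frequencies; a difference of 1.0 kcal/mol or less is too close to call; above that, the lower reaction energy is the more negative or less positive one; one definition serves both members: right-hand side less left-hand side, taken between the reactant and the product, each at its lowest located minimum; only the kind of energy changes; level and medium stay B3LYP-D3(BJ)/def2-SVP and the gas phase; each free energy is that of ideal gases at 1 atm and 298.15 K.

Taken in electronic energy, the reaction energy is -21.5 kcal/mol in the dimethoxymethyl member's case and -22.1 kcal/mol in the ethyl member's; neither is named as the lower, since 0.6 kcal/mol is too close to call.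

The dimethoxymethyl member has a reaction energy of -19.8 kcal/mol in free energy, the ethyl member one of -21.1 kcal/mol; the two differ by 1.3 kcal/mol, with the ethyl member the lower.

Run the ethyl member's reaction forwards and the dimethoxymethyl member's backwards, on paper: the energy of that exchange is the ethyl member's reaction energy less the dimethoxymethyl member's.

From electronic energy to free energy, +1.7 kcal/mol is the shift of the dimethoxymethyl member's reaction energy and +1.0 kcal/mol that of the ethyl member's; the difference was -0.6 kcal/mol and becomes -1.3 kcal/mol: a change of 0.7 kcal/mol.

Within the class (178 counted pairs from 132 reactions), 0.5 kcal/mol is the median size of a difference's change, 1.0 kcal/mol that of a reaction energy's shift; in eight pairs out of ten the change is 0.9 kcal/mol or less; a lower member can be named in electronic energy in 67 pairs: in free energy the same member is lower in 55, the other in none, and the call is too close in 12; this pair was itself counted.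

For a pair of the class that was not counted, take the difference in free energy to be its value in electronic energy: within 0.9 kcal/mol of that value eight times out of ten; of the 67 ranked pairs the ranking survives in 55; one reaction energy alone shifts by 1.0 kcal/mol in the median, at least double the 0.5 kcal/mol of a difference; the counts compare one setting with the other and give no verdict on the harmonic treatment.

Carried over unchanged, this pair's difference would be off by 0.7 kcal/mol, within the 0.9 kcal/mol allowed; no ranking can be given in electronic energy; in free energy the ethyl member is the lower.

How often such an estimate holds was counted on some computed cases of the class; for further cases it may hold less often.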